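Two bonds have to break in `C[C:7]1=[C:2](c2ncco2)[CH2:8][O:9][S@:1](=O)[CH2:5]1>>C[C:7]([C:2](c1ncco1)=[CH2:8])=[CH2:5].O=[S:1]=[O:9]`: C5-S1 and C8-O9. No bond is drawn as forming between atoms that were apart, so the rest of the work falls on bonds already in place. C5-C7 rises to a double bond, and so does C2-C8, while C7-C2 drops to a single bond. O9-S1 rises to a double bond as well.

Read the starting ring atom by atom: S1, O9, C8, C2, C7, C5, which makes six. C7 carries a methyl group, C2 carries a five-membered ring with nitrogen and oxygen in it, and S1 keeps its other oxygen. The four carbons C5, C7, C2 and C8 stay joined as a chain, and that chain is the diene `C=C(C)C(=C)c1ncco1`. S1 leaves with its two oxygens as `O=S=O`. The shape of the transition state is exo.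

The step drawn here, read from left to right, is a retro-hetero-Diels-Alder loss of sulfur dioxide from a sultine to a diene.

A chemist planning around this ring wants one number for the barrier, yet one saddle point can carry several. How high is the climb? From which starting point is it counted? How far does the figure move when the method changes and the geometries stay put? Where does the step end up?

The setting, unless another is named: electronic energy, ωB97M-V/def2-TZVP//B3LYP-D3(BJ)/def2-SVP, the gas phase, with a barrier measured from the reactant at its lowest located minimum.

The loss of sulfur dioxide faces a barrier that comes to 26.2 kcal/mol above the reactant at its lowest located minimum, in electronic energy at ωB97M-V/def2-TZVP//B3LYP-D3(BJ)/def2-SVP in the gas phase.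

One molecule goes in, so there is no pair of partners to count from. The path does have a minimum at its reactant end, and that is a starting point of its own. The same saddle point then carries a barrier that comes to 24.9 kcal/mol above the minimum at the reactant end of the path, in electronic energy at ωB97M-V/def2-TZVP//B3LYP-D3(BJ)/def2-SVP in the gas phase.

Now keep the structures and swap the method. With the saddle point and the minima on both sides kept as optimised at B3LYP-D3(BJ)/def2-SVP, the barrier in electronic energy above the reactant at its lowest located minimum in the gas phase comes to 21.2 kcal/mol at B3LYP-D3(BJ)/def2-SVP, 16.5 kcal/mol at B3LYP-D3(BJ)/def2-TZVP, 27.1 kcal/mol at ωB97X-D/6-311+G(d,p), 30.0 kcal/mol at ωB97X-D/def2-SVP and 26.2 kcal/mol at ωB97M-V/def2-TZVP.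

Each figure can also be held against the method that built the geometries. Take the same method with the bigger basis set. With B3LYP-D3(BJ)/def2-SVP as the reference, B3LYP-D3(BJ)/def2-TZVP//B3LYP-D3(BJ)/def2-SVP gives a barrier, counted from the reactant at its lowest located minimum, that is 4.7 kcal/mol lower, in electronic energy in the gas phase. Next comes the method with the diffuse functions. With B3LYP-D3(BJ)/def2-SVP as the reference, ωB97X-D/6-311+G(d,p)//B3LYP-D3(BJ)/def2-SVP gives a barrier, counted from the reactant at its lowest located minimum, that is 5.9 kcal/mol higher, in electronic energy in the gas phase. One comparison remains. With B3LYP-D3(BJ)/def2-SVP as the reference, ωB97X-D/def2-SVP//B3LYP-D3(BJ)/def2-SVP gives a barrier, counted from the reactant at its lowest located minimum, that is 8.8 kcal/mol higher, in electronic energy in the gas phase.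

The path ends on a 7.6 kcal/mol reaction energy between the minima at the two ends of the path, in electronic energy at B3LYP-D3(BJ)/def2-SVP in the gas phase.

The step shows a 4.3 kcal/mol reaction energy between the minima at the two ends of the path, in electronic energy at ωB97M-V/def2-TZVP//B3LYP-D3(BJ)/def2-SVP in the gas phase.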